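Notes to self on this fork. On one side is `FC(F)[C:4]#[N+:8][S-:9]`. C4 carries the difluoromethyl group and is drawn triple-bonded to N8, which bears the formal plus charge, and S9 at the end bears the formal minus. On the other side is `COC(=O)[C:3](SC)=[CH2:7]`. C3 carries two groups, the ester group and the thiomethyl group, and is double-bonded to C7, a bare methylene. Neither reactant has a ring. Two bonds form whichever way this goes, and there are two ways to pair the ends.

In the substituted carbon at carbon path, C4-C3 forms and S9-C7 forms, giving `COC(=O)[C@@:3]1(SC)[CH2:7][S:9][N:8]=[C:4]1C(F)F`. In the substituted carbon at sulfur path, C4-C7 forms and S9-C3 forms, giving `COC(=O)[C@@:3]1(SC)[CH2:7][C:4](C(F)F)=[N:8][S:9]1`. Both products are drawn with a five-membered ring. As drawn, C3-C7 drops to a single bond on both paths, and C4-N8 goes from triple to double. C3 carries no hydrogen and is a stereocentre in either product. In the second product C3 has two sulfur atoms on it, S9 and the one of the thiomethyl group.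

What would one expect from the structures alone? The forecaster reasoned that the ester group would polarize the double bond and that C7 would be the natural site for S9. The forecaster argued that a short carbon-carbon bond from C4 to the doubly substituted C3 would cost more than a longer and softer sulfur-carbon bond there. The thiomethyl group on C3 was thought to donate into a partial positive charge at that carbon once C4 bonded to C7. The forecaster judged that the difluoromethyl group would weaken the electronic preference for S9 at C7. The forecaster expected that the substituted carbon at sulfur path would have the lower barrier.

The level is ωB97M-V/def2-TZVP//B3LYP-D3(BJ)/def2-SVP in the gas phase and the energies are given in electronic energy, unless something else is named; a barrier is counted from the separated molecules. The blind forecast that the substituted carbon at sulfur path would have the lower barrier does not hold: the barrier in electronic energy above the separated molecules at ωB97M-V/def2-TZVP//B3LYP-D3(BJ)/def2-SVP in the gas phase on the substituted carbon at sulfur path, 0.1 kcal/mol, and that on the substituted carbon at carbon path, 0.3 kcal/mol, are about the same.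

Now the two saddle points, both of them with the ester carbonyl group s-trans to the reacting double bond. Bond orders are Wiberg bond orders in the IAO basis, at B3LYP-D3(BJ)/def2-SVP. Start with the pairing that joins S9 to the methylene: the optimised structure has C4-C3 at 2.29 Å and S9-C7 at 2.57 Å at the transition state of the substituted carbon at carbon path. C4-C3 stands at 25% of its change in bond order, and S9-C7 stands at 34% of its change in bond order.

The other pairing joins S9 to C3, and its saddle point has C4-C7 at 2.25 Å and S9-C3 at 3.36 Å at the transition state of the substituted carbon at sulfur path. C4-C7 stands at 23% of its change in bond order, and S9-C3 stands at 10% of its change in bond order.

Where do these structures lie along their paths? The transition state is early in both paths.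

Back to the energies, with the two pairings set side by side. The barrier in electronic energy above the separated molecules at ωB97M-V/def2-TZVP//B3LYP-D3(BJ)/def2-SVP in the gas phase of the substituted carbon at carbon path and that of the substituted carbon at sulfur path lie 0.2 kcal/mol apart, which counts as about the same. The substituted carbon at sulfur path and the substituted carbon at carbon path lie too close to name a winner.

The products come next. The reaction energy in electronic energy between the separate, relaxed molecules of the two sides at ωB97M-V/def2-TZVP//B3LYP-D3(BJ)/def2-SVP in the gas phase on the substituted carbon at carbon path, -55.5 kcal/mol, is higher than that on the substituted carbon at sulfur path, -60.8 kcal/mol.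

The same two saddle points carry one more pair of barriers. The barrier in electronic energy above the separated molecules at B3LYP-D3(BJ)/def2-SVP in the gas phase on the substituted carbon at sulfur path, -7.5 kcal/mol, is lower than that on the substituted carbon at carbon path, -4.0 kcal/mol.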